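`CC(C)(C)[C@:7]1(C)[CH:4]=[CH:2][O:1]1>>CC(C)(C)/[C:7](C)=[CH:4]/[CH:2]=[O:1]`

`COc1cccc([C@@:7]2(C)[CH:4]=[CH:2][O:1]2)c1>>COc1cccc(/[C:7](C)=[CH:4]/[CH:2]=[O:1])c1`

The pair shown is made of two reactions of a single class: from left to right as drawn, a four-electron ring opening of a 2H-oxete each time.

The single change between the two structures lies on C7: the tert-butyl member carries a tert-butyl group there, and the 3-methoxyphenyl member carries a 3-methoxyphenyl group. The left-hand side of each reaction holds a four-membered ring of one oxygen and three carbons. In that ring O1 is bonded to C2 and C7, C2 is doubly bonded to C4, and C4 is bonded to C7, which also bears a methyl group. The right-hand side of each reaction is an open-chain aldehyde with O1 at its end. In both members O1-C7 breaks, and the ring is gone. O1-C2 rises to a double bond, C4-C7 rises to a double bond, and C2-C4 drops to a single bond. The changed group sits directly on C7, an atom whose bonds change: on the left-hand side C7 is the ring carbon bonded to O1, and on the right-hand side it is the chain carbon doubly bonded to C4. The tert-butyl group is joined to C7 through its central carbon and the 3-methoxyphenyl group through a benzene ring carbon. The methoxy group stands at the meta position of that benzene ring, off the atoms whose bonds change.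

The structures of reactants and products were optimised once, at B3LYP-D3(BJ)/def2-SVP, and both levels use them; lower means further towards the negative; at 1.0 kcal/mol or less apart, two reaction energies are too close to call; what is compared throughout is the electronic reaction energy in the gas phase; a reaction energy is, for both members, the difference between the reactant and the product, each at its lowest located minimum, left-hand side subtracted from right-hand side.

At B3LYP-D3(BJ)/def2-SVP the reaction energy of the tert-butyl member is -25.8 kcal/mol and that of the 3-methoxyphenyl member -29.3 kcal/mol, so that the 3-methoxyphenyl member lies 3.5 kcal/mol lower.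

At B3LYP-D3(BJ)/def2-TZVP the tert-butyl member shows a reaction energy of -27.2 kcal/mol, the 3-methoxyphenyl member one of -30.1 kcal/mol, so that the 3-methoxyphenyl member lies 2.9 kcal/mol lower.

The difference, the 3-methoxyphenyl member's reaction energy less the tert-butyl member's, is itself a reaction energy: that of a formal exchange, the 3-methoxyphenyl member's reaction run forwards and the tert-butyl member's run backwards.

From B3LYP-D3(BJ)/def2-SVP to B3LYP-D3(BJ)/def2-TZVP, -1.4 kcal/mol is the shift of the tert-butyl member's reaction energy and -0.8 kcal/mol that of the 3-methoxyphenyl member's: the difference goes from -3.5 kcal/mol to -2.9 kcal/mol, a change of 0.6 kcal/mol.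

The count for this class covers 368 pairs built from 264 reactions: a pair's difference changes by a median of 0.6 kcal/mol, against 0.9 kcal/mol for a reaction energy alone, both as sizes; in eight pairs out of ten the change is 1.2 kcal/mol or less; for the 303 pairs that can be ranked at B3LYP-D3(BJ)/def2-SVP, the ranking at B3LYP-D3(BJ)/def2-TZVP is the same in 286, reversed in none and too close to call in 17; that count includes this pair.

If the pair is a new one of this class, the difference at B3LYP-D3(BJ)/def2-SVP serves as the estimate at B3LYP-D3(BJ)/def2-TZVP, to within 1.2 kcal/mol eight times out of ten; the lower member stays the lower in 286 of 303 pairs that can be ranked; single reaction energies are shifted more, but less than twice as much: 0.9 kcal/mol against 0.6 kcal/mol in the median; whether either level is right in itself, these counts do not say.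

This pair: a change of 0.6 kcal/mol in the difference, within the 1.2 kcal/mol that covers eight pairs in ten; the ranking is the same both times: the 3-methoxyphenyl member lies lower at B3LYP-D3(BJ)/def2-SVP and at B3LYP-D3(BJ)/def2-TZVP.

How often such an estimate holds was counted on some computed cases of the class; for further cases it may hold less often.

With the geometries unchanged, a better level, ωB97M-V/def2-TZVP, gives reaction energies of -21.0 kcal/mol for the tert-butyl member and -23.0 kcal/mol for the 3-methoxyphenyl member.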